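In `N#CC[N:7]=[N+:2]=[N-:1].C[C:8]#[C:9]c1ccc(Br)cc1>>C[c:8]1[n:1][n:2][n:7](CC#N)[c:9]1-c1ccc(Br)cc1`, N7 of the azide carries the cyanomethyl group, a methylene joined to a cyano group. N2 is the central nitrogen, with a formal positive charge, and N1 is the terminal nitrogen, with a formal negative charge. At the triple bond of the other molecule, C8 carries a methyl group and C9 carries a para-bromophenyl ring, so the two alkyne carbons bear different groups. The step drawn here, read from left to right, is a 1,3-dipolar cycloaddition of an azide to an alkyne. Two bonds form, N7-C9 and N1-C8. N7 thereby joins the carbon with the aryl ring, and N1 joins the carbon with the methyl group. The product holds a five-membered ring of C8, N1, N2, N7 and C9, with the cyanomethyl group on N7 and the aryl ring on C9.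

How high is the saddle point on the way to this ring, counted from the two partners held in their complex? And how far does that figure depend on the method that evaluates the energy, once the structures stay fixed? The setting, unless another is named: electronic energy, ωB97M-V/def2-TZVP//B3LYP-D3(BJ)/def2-SVP, the gas phase, with a barrier measured from the complex of the two partners. The calculation finds a 25.2 kcal/mol barrier in electronic energy above the complex of the two partners at ωB97M-V/def2-TZVP//B3LYP-D3(BJ)/def2-SVP in the gas phase for the step.

This saddle point carries several numbers, all of them correct for their own method. The geometries now stay as they are, and only the method for the energy changes. The barrier in electronic energy above the complex of the two partners in the gas phase, always with the saddle point and the minima on both sides as optimised at B3LYP-D3(BJ)/def2-SVP, comes to 21.5 kcal/mol at B3LYP-D3(BJ)/def2-SVP, 20.3 kcal/mol at B3LYP-D3(BJ)/6-31G(d), 21.1 kcal/mol at PBE0-D3(BJ)/def2-SVP and 25.2 kcal/mol at ωB97M-V/def2-TZVP. Each value can then be set against the one from the level of the geometries themselves. From B3LYP-D3(BJ)/def2-SVP to B3LYP-D3(BJ)/6-31G(d)//B3LYP-D3(BJ)/def2-SVP the barrier, counted from the complex of the two partners, falls by 1.2 kcal/mol; both barriers are in electronic energy in the gas phase. Next, from B3LYP-D3(BJ)/def2-SVP to PBE0-D3(BJ)/def2-SVP//B3LYP-D3(BJ)/def2-SVP the barrier, counted from the complex of the two partners, moves by 0.4 kcal/mol: the two values count as about the same; both barriers are in electronic energy in the gas phase.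

Where does the path lead once the ring has closed? The path ends with a -63.1 kcal/mol reaction energy in electronic energy between the minima at the two ends of the path at B3LYP-D3(BJ)/def2-SVP in the gas phase. The step carries a -65.4 kcal/mol reaction energy in electronic energy between the minima at the two ends of the path at ωB97M-V/def2-TZVP//B3LYP-D3(BJ)/def2-SVP in the gas phase.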